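Let us put the step on the board: `C[C:5](C)=[N+:1]=[N-:9].CCCC[C:2]#[CH:7]>>CCCC[C:2]1=[CH:7][N:9]=[N:1][C:5]1(C)C`. Two bonds have to be made, C5-C2 and N9-C7. C5 is the carbon with the two methyl groups, N9 is the terminal nitrogen of the chain C5, N1, N9, C2 carries the butyl chain and C7 carries the hydrogen. Nothing comes apart entirely: C5-N1 drops to a single bond, and C2-C7, drawn triple on the left, is drawn double on the right. The formal charges on N1 and N9 are gone in the product. So a five-membered ring closes, made of C2, C7, N9, N1 and C5, with both methyl groups on C5.

The step drawn here, read from left to right, is a 1,3-dipolar cycloaddition of a diazo compound to an alkyne.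

On the path between the two sides lies a saddle point, and there the reacting atoms form a ring of five atoms. That saddle point and the minima on both sides are optimised at B3LYP-D3(BJ)/def2-SVP, and every other level we write up today is a single-point energy on those structures. How high is the barrier? How far does that number differ from level to level, and what happens to the reaction energy?

Let us fix our convention: the level is B3LYP-D3(BJ)/def2-SVP in the gas phase, the energies are given in electronic energy and a barrier is counted from the separated molecules, unless something else is named. For the climb to the saddle point, the calculation gives a barrier that comes to 11.6 kcal/mol in electronic energy above the separated molecules at B3LYP-D3(BJ)/def2-SVP in the gas phase. Between the two ends of the step we write down a -56.0 kcal/mol reaction energy in electronic energy between the separate, relaxed molecules of the two sides at B3LYP-D3(BJ)/def2-SVP in the gas phase.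

We keep the structures and turn to PBE0-D3(BJ)/def2-TZVP. The single points yield a barrier that comes to 12.5 kcal/mol in electronic energy above the separated molecules at PBE0-D3(BJ)/def2-TZVP//B3LYP-D3(BJ)/def2-SVP in the gas phase. For the two sides of the step we now have a -61.5 kcal/mol reaction energy in electronic energy between the separate, relaxed molecules of the two sides at PBE0-D3(BJ)/def2-TZVP//B3LYP-D3(BJ)/def2-SVP in the gas phase. How far is that barrier from where we began? From B3LYP-D3(BJ)/def2-SVP to PBE0-D3(BJ)/def2-TZVP//B3LYP-D3(BJ)/def2-SVP the barrier, counted from the separated molecules, moves by 0.9 kcal/mol: the two values count as about the same; both barriers are in electronic energy in the gas phase.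

The last two levels share a functional and differ in basis set. We start with ωB97X-D/def2-SVP, which assigns the step a barrier that comes to 14.3 kcal/mol in electronic energy above the separated molecules at ωB97X-D/def2-SVP//B3LYP-D3(BJ)/def2-SVP in the gas phase. The two ends of the step stand at a -62.3 kcal/mol reaction energy in electronic energy between the separate, relaxed molecules of the two sides at ωB97X-D/def2-SVP//B3LYP-D3(BJ)/def2-SVP in the gas phase. Against our starting level, from B3LYP-D3(BJ)/def2-SVP to ωB97X-D/def2-SVP//B3LYP-D3(BJ)/def2-SVP the barrier, counted from the separated molecules, rises by 2.7 kcal/mol; both barriers are in electronic energy in the gas phase.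

That leaves ωB97X-D/6-311+G(d,p) on the board. Its single points yield a barrier that comes to 14.6 kcal/mol in electronic energy above the separated molecules at ωB97X-D/6-311+G(d,p)//B3LYP-D3(BJ)/def2-SVP in the gas phase. The two sides of the step come out with a -60.2 kcal/mol reaction energy in electronic energy between the separate, relaxed molecules of the two sides at ωB97X-D/6-311+G(d,p)//B3LYP-D3(BJ)/def2-SVP in the gas phase. Once more we ask for the shift: from B3LYP-D3(BJ)/def2-SVP to ωB97X-D/6-311+G(d,p)//B3LYP-D3(BJ)/def2-SVP the barrier, counted from the separated molecules, rises by 3.0 kcal/mol; both barriers are in electronic energy in the gas phase.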